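A: Start with the bonds. In `N=[C:4]=[CH:1][CH2:5][O:3][CH3:7]` two bonds break, C7-H7 and C5-O3, and one new bond, C4-H7, forms. H7 sits on the methyl carbon C7 of the ether and has to end on C4, the central carbon of the cumulated unit.

B: And what is left behind?

A: O3 keeps C7 only, and C7-O3 rises to a double bond, which gives `C=O`. On the other fragment C5-C1 rises to a double bond and C1-C4 drops to a single bond, which gives `[H]/N=C\C=C`.

B: Count the atoms that take part.

A: H7, C7, O3, C5, C1, C4. At the saddle point these reacting atoms form a ring of six.

B: All of it in the same step, then. Where were the structures found?

A: The saddle point and the minima on both sides were optimised at B3LYP-D3(BJ)/def2-SVP. Every other level is a single point on those structures.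

B: Then the questions are plain. How high is the barrier at the level of the optimisation, and what does each of the other levels say for the same saddle point? State the convention before any energy.

A: The convention is this: unless something else is named, an energy here is an electronic energy at B3LYP-D3(BJ)/def2-SVP in the gas phase, and a barrier is counted from the minimum at the reactant end of the path.

B: Now the barriers, one level after another.

A: With the saddle point and the minima on both sides kept as optimised at B3LYP-D3(BJ)/def2-SVP, the barrier in electronic energy above the minimum at the reactant end of the path in the gas phase comes to 47.1 kcal/mol at B3LYP-D3(BJ)/def2-SVP, 48.3 kcal/mol at B3LYP/def2-SVP, 55.5 kcal/mol at M06-2X/def2-TZVP and 53.5 kcal/mol at ωB97M-V/def2-TZVP.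

B: What about the two ends of the path?

A: At the level of the optimisation the step has a 0.0 kcal/mol reaction energy in electronic energy between the minima at the two ends of the path at B3LYP-D3(BJ)/def2-SVP in the gas phase. The single points start with a -0.8 kcal/mol reaction energy in electronic energy between the minima at the two ends of the path at B3LYP/def2-SVP//B3LYP-D3(BJ)/def2-SVP in the gas phase. Next come a 4.5 kcal/mol reaction energy in electronic energy between the minima at the two ends of the path at M06-2X/def2-TZVP//B3LYP-D3(BJ)/def2-SVP in the gas phase and a 1.3 kcal/mol reaction energy in electronic energy between the minima at the two ends of the path at ωB97M-V/def2-TZVP//B3LYP-D3(BJ)/def2-SVP in the gas phase.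

B: Then the shifts of the barrier, in the same order of levels.

A: To begin, set against B3LYP-D3(BJ)/def2-SVP, B3LYP/def2-SVP//B3LYP-D3(BJ)/def2-SVP raises the barrier, counted from the minimum at the reactant end of the path, by 1.2 kcal/mol, both in electronic energy in the gas phase.

B: Go on.

A: Next, set against B3LYP-D3(BJ)/def2-SVP, M06-2X/def2-TZVP//B3LYP-D3(BJ)/def2-SVP raises the barrier, counted from the minimum at the reactant end of the path, by 8.4 kcal/mol, both in electronic energy in the gas phase.

B: One level remains.

A: For that one, set against B3LYP-D3(BJ)/def2-SVP, ωB97M-V/def2-TZVP//B3LYP-D3(BJ)/def2-SVP raises the barrier, counted from the minimum at the reactant end of the path, by 6.4 kcal/mol, both in electronic energy in the gas phase.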